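How much does it cost the open chain in `C/[C:7](N)=[C:8](N)\[C:9](C)=[N:1]\N>>C[C@@:7]1(N)[N:1](N)[C:9](C)=[C:8]1N` to close, and what does its transition state look like?

The forecaster thought at once of a diene closing to a small ring, with nitrogen at one end of the chain. Let us check that against the drawing, atom by atom, the way you would with a pencil. C7 bears a methyl group and an amino group, and a double bond joins it to C8. C8 bears an amino group and is joined by a single bond to C9. C9 bears a methyl group, and a double bond joins it to N1, which bears an amino group of its own. So the chain has two double bonds linked by one single bond, and C7 and N1 are its two ends. On the right of the arrow, C7-N1 is a new bond, and the atoms C7, C8, C9 and N1 make up a ring of four. C8-C9 rises to a double bond in the same step. C8-C7 drops to a single bond, and C9-N1 drops to a single bond.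

Now follow the forecaster's argument, one link at a time. The forecaster reasoned that a small ring made from an open conjugated chain should lie well above the chain, since conjugation would be lost. It reasoned that the transition state should therefore sit toward the ring and resemble the product. The forecaster argued that the amino groups at the two ends would repel each other as C7 and N1 came together, and that they would not lower the barrier. It thought that the lone pair on N1 would be no help either. The forecaster concluded that the barrier should be on the order of a plain diene closing to its own four-membered ring. The forecaster expected the forming C7-N1 bond to be already fairly short at the transition state. It judged the geometry to be far more ring-like than chain-like, and it concluded that the transition state would be late.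

Let us turn to the calculation and take one item at a time. Begin with the path as a whole. The path runs in one stage, with a single imaginary frequency of 231i cm-1.

For the height of the climb, one convention comes first: barriers are counted from the minimum at the reactant end of the path; unless something else is named they are given in electronic energy, in the gas phase, at ωB97M-V/def2-TZVP//B3LYP-D3(BJ)/def2-SVP. How high is the climb? With the saddle point and the minima on both sides kept as optimised at B3LYP-D3(BJ)/def2-SVP, the barrier in electronic energy above the minimum at the reactant end of the path in the gas phase comes to 32.9 kcal/mol at B3LYP-D3(BJ)/def2-SVP, 33.9 kcal/mol at M06-2X/def2-TZVP and 32.6 kcal/mol at ωB97M-V/def2-TZVP. The blind forecast of 39.0 kcal/mol for the barrier in electronic energy above the minimum at the reactant end of the path at ωB97M-V/def2-TZVP//B3LYP-D3(BJ)/def2-SVP in the gas phase lies 6.4 kcal/mol over the calculated value. The whole step comes with a reaction energy in electronic energy between the minima at the two ends of the path at ωB97M-V/def2-TZVP//B3LYP-D3(BJ)/def2-SVP in the gas phase that comes to 16.3 kcal/mol.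

Now the new bond between the two ends of the chain. In the closed ring it stands as C7-N1 measuring 1.54 Å at the product end of the path. The saddle point shows C7-N1 measuring 2.01 Å at the transition state. The forecast of 2.05 Å for C7-N1 is 0.04 Å longer than the calculated value and counts as a hit.

Two further measures come in here, and they need a definition: the bond orders are of Wiberg's kind, in the IAO basis and the charges are IAO charges, at B3LYP-D3(BJ)/def2-SVP. Look at the two atoms that close the ring, taking the carbon end and then the nitrogen end. The carbon end has 0.15 e on C7 at the reactant end of the path, and then 0.21 e on C7 at the transition state. The nitrogen end has -0.22 e on N1 at the reactant end of the path, and then -0.25 e on N1 at the transition state.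

Next come the bonds themselves. Along the old chain the saddle point shows C8-C7 with a bond order of 1.09, C8-C9 with a bond order of 1.51 and C9-N1 with a bond order of 1.25. Across the gap stands C7-N1 with a bond order of 0.46. C7-N1 has made 49% of its change in bond order.

What, then, of the look of the transition state? The blind forecast that the transition state would be late does not hold: the transition state is central.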